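`[N-:9]=[N+:6]=[O:5].CC(=O)OC[CH:8]=[C:7](C)C>>CC(=O)OC[C@H:8]1[N:9]=[N:6][O:5][C:7]1(C)C`

`[N-:9]=[N+:6]=[O:5].C[C:7](C)=[CH:8]C=O>>C[C:7]1(C)[O:5][N:6]=[N:9][C@H:8]1C=O`

The two reactions shown share their class: either one, taken from left to right as drawn, is a 1,3-dipolar cycloaddition of nitrous oxide to an alkene.

Both reactions start from the same nitrous oxide, `[N-:9]=[N+:6]=[O:5]`, and both alkenes have a C7-C8 double bond with two methyl groups on C7 and one hydrogen on C8. The left-hand side of each reaction holds two separate molecules: the nitrous oxide and an alkene, which is `CC(=O)OC[CH:8]=[C:7](C)C` in the acetoxymethyl member and `C[C:7](C)=[CH:8]C=O` in the formyl member. The right-hand side holds one molecule, a five-membered ring of C7, O5, N6, N9 and C8: `CC(=O)OC[C@H:8]1[N:9]=[N:6][O:5][C:7]1(C)C` in the acetoxymethyl member and `C[C:7]1(C)[O:5][N:6]=[N:9][C@H:8]1C=O` in the formyl member. In both members, O5-C7 and N9-C8 are new bonds. C7-C8 drops to a single bond, O5-N6 drops to a single bond, and the formal charges on N6 and N9 are gone. One group changes from one member to the other, and it sits on C8. The acetoxymethyl member has an acetoxymethyl group there, joined through its methylene carbon. The formyl member has a formyl group there, joined through its carbonyl carbon. On both sides the group sits directly on an atom whose bonds change: C8 is an alkene carbon on the left-hand side and a ring carbon bonded to N9 on the right-hand side.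

The same structures, optimised at B3LYP-D3(BJ)/def2-SVP, are used for both kinds of energy, and the harmonic frequencies come from that level; what is compared throughout is the reaction energy at B3LYP-D3(BJ)/def2-SVP in the gas phase; a reaction energy is, for both members, the difference between the separate, relaxed molecules of the two sides, left-hand side subtracted from right-hand side; lower means further towards the negative; at 1.0 kcal/mol or less apart, two reaction energies are too close to call; each free energy is that of ideal gases at 1 atm and 298.15 K; both reactions join two molecules into one; the entropy lost with the free motion of two molecules enters only the free energy, with a plus sign.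

The acetoxymethyl member's reaction energy in electronic energy amounts to -9.2 kcal/mol, the formyl member's to -1.7 kcal/mol, so that the acetoxymethyl member lies 7.5 kcal/mol lower.

The acetoxymethyl member has a reaction energy of 6.0 kcal/mol in free energy, the formyl member one of 12.6 kcal/mol; the two differ by 6.6 kcal/mol, with the acetoxymethyl member the lower.

The formyl member's reaction energy less the acetoxymethyl member's equals the energy of an exchange on paper, in which the formyl member's reaction runs forwards and the acetoxymethyl member's backwards.

The shifts from electronic energy to free energy are +15.2 kcal/mol (the acetoxymethyl member) and +14.3 kcal/mol (the formyl member); the difference was +7.5 kcal/mol and becomes +6.6 kcal/mol: a change of 0.9 kcal/mol.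

From 119 reactions of this class 104 pairs were formed and counted: 0.5 kcal/mol is the median size of a difference's change, 14.4 kcal/mol that of a reaction energy's shift; in eight pairs out of ten the change is 1.0 kcal/mol or less; for the 76 pairs that can be ranked in electronic energy, the ranking in free energy is the same in 69, reversed in none and too close to call in 7; this pair is part of that count.

For one more pair from the class, carry the difference in electronic energy over unchanged; eight times out of ten the difference in free energy lies within 1.0 kcal/mol of that; the lower member stays the lower in 69 of 76 pairs that can be ranked; the 0.5 kcal/mol of a difference compares with 14.4 kcal/mol for a reaction energy on its own: at least double; what is measured is the change of the kind of energy, not the error of the harmonic treatment.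

Held against that rule, this pair's difference changes by 0.9 kcal/mol, within the rule's 1.0 kcal/mol; the ranking is the same both times: the acetoxymethyl member lies lower in electronic energy and in free energy.

How often such an estimate holds was counted on some computed cases of the class; for further cases it may hold less often.

On the same geometries the more reliable ωB97M-V/def2-TZVP gives electronic reaction energies of -14.1 kcal/mol for the acetoxymethyl member and -8.9 kcal/mol for the formyl member.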